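What do the two sides of this step hold, and which bonds are new on the product side: `COC(=O)[C:1]#[N+:5][N-:2]C.COC[C:8]#[N:3]>>COC[c:8]1[n:2](C)[n:5][c:1](C(=O)OC)[n:3]1`? The step drawn here, read from left to right, is a 1,3-dipolar cycloaddition of a nitrile imine to a cyano group.

On the left, C1 carries a methyl ester group, N2 carries a methyl group and C8 carries a methoxymethyl group, while N3 is the bare end of the cyano group. One molecule, `C[N-:2][N+:5]#[C:1]C(=O)OC`, is a chain of C1, N5 and N2, with C1-N5 drawn as a triple bond, a formal positive charge on N5 and a formal negative charge on N2. The other, `COC[C:8]#[N:3]`, has N3-C8 drawn as a triple bond and bears no formal charge. The right side holds one molecule, `COC[c:8]1[n:3][c:1](C(=O)OC)[n:5][n:2]1C`, a triazole. Its ring has five atoms, three of nitrogen and two of carbon. Two bonds are new: C1-N3 forms between the ester-bearing carbon and the cyano nitrogen, and N2-C8 forms between the methylated nitrogen and the cyano carbon. No drawn bond breaks outright, and no atom leaves. C1-N5 and N3-C8, triple on the left, stand as ring bonds on the right. The formal charges on N5 and N2 are absent from the product.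

The level is B3LYP-D3(BJ)/def2-SVP in the gas phase, for geometries and harmonic frequencies too; the class is one in which two molecules become one; each reaction energy is the difference between the separate, relaxed molecules of the two sides: what the product side has, less what the reactant side has; free energies are for ideal gases at 298.15 K, each species at 1 atm. A correction of +19.9 kcal/mol leads from this step's reaction energy of -85.6 kcal/mol in electronic energy to -65.7 kcal/mol in free energy. +16.0 kcal/mol is the entropy term by itself: two freely moving molecules have become one, which trades translation and rotation for vibration; the rest of the correction, +3.9 kcal/mol, is zero-point energy and thermal enthalpy. Leaving the class aside and counting all 22,021 computed steps in which two molecules become one, none larger than 28 non-hydrogen atoms, the median correction is +18.1 kcal/mol, four in five from +16.1 kcal/mol to +19.7 kcal/mol; a step of an unknown class can go by this: add 18.1 kcal/mol to its electronic reaction energy, give or take 2.0 kcal/mol. That margin comes from the classes counted, most of them cycloadditions, and does not hold for every class: many steps that join two molecules add only about 15 kcal/mol. Among 63 counted steps of this class the median correction is +19.5 kcal/mol; +18.5 kcal/mol to +20.3 kcal/mol holds four in five; this step lies inside that range. To estimate the reaction energy in free energy of a further step of this class, add 19.5 kcal/mol to its electronic reaction energy and allow 1.0 kcal/mol, as far as that range reaches from the median; the margins told here describe the correction's spread, not the reaction energy's accuracy. The coarser rule, worked on this step, gives -67.5 kcal/mol where the calculation has -65.7 kcal/mol: 1.8 kcal/mol apart, inside the coarser rule's margin of 2.0 kcal/mol. The class's rule, worked likewise: -85.6 kcal/mol plus 19.5 kcal/mol gives -66.1 kcal/mol, 0.4 kcal/mol from the computed -65.7 kcal/mol, inside the class's margin of 1.0 kcal/mol; of the two the class's rule lands nearer.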